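`[CH:8]#[N+:1][CH2-:9].C/[CH:3]=[CH:2]/C1OCCO1`

Two bonds have to be made, C8-C3 and C9-C2, and no bond has to break. C3-C2 drops to a single bond, and C8-N1 drops from a triple to a double bond. As a chemist I want the whole scheme in front of me: `[CH:8]#[N+:1][CH2-:9].C/[CH:3]=[CH:2]/C1OCCO1>>C[C@@H:3]1[CH:8]=[N:1][CH2:9][C@H:2]1C1OCCO1`. As drawn, from left to right, this step is a 1,3-dipolar cycloaddition of a nitrile ylide to an alkene.

Take the left-hand partner, `[CH:8]#[N+:1][CH2-:9]`. It is a three-atom chain: C8 at one end, bearing one hydrogen, N1 in the middle with the plus charge, and C9 at the other end, a methylene carbon with the minus charge. The other partner is `C/[CH:3]=[CH:2]/C1OCCO1`. Its double bond is C3-C2. C3 carries a methyl group, and C2 carries a ring. That ring has five atoms, two of them oxygen, and its atoms keep their bonds from left to right.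

On the right stands `C[C@@H:3]1[CH:8]=[N:1][CH2:9][C@H:2]1C1OCCO1`. The new ring runs from C3 to C8, on to N1 and C9, then to C2 and back to C3. The methyl group stays on C3, and the oxygen ring stays on C2. The plus and minus charges of the left-hand partner are gone from the drawing, and C3 and C2 are drawn with defined stereochemistry.

Now to the calculation: unless something else is named, an energy here is an electronic energy at B3LYP-D3(BJ)/def2-SVP in the gas phase and a barrier is counted from the complex of the two partners. Also, bond orders are Wiberg bond orders in the IAO basis. Along the path the bonds change in one stage.

In the calculation, the atoms to watch are C8 and C3, and C9 and C2: the point at 2% of the stretch of the path in which the bonds change has an electronic energy at B3LYP-D3(BJ)/def2-SVP in the gas phase of 6.1 kcal/mol above the complex of the two partners, with 2.76 Å for C8-C3 (bond order 0.07), 2.80 Å for C9-C2 (0.05). Where does the transition state lie? 34% of the stretch of the path in which the bonds change lies before the transition state. How far apart do C8 and C3, and C9 and C2, stand there? The point at 34% of the stretch of the path in which the bonds change has an electronic energy at B3LYP-D3(BJ)/def2-SVP in the gas phase of 10.6 kcal/mol above the complex of the two partners, with 2.40 Å for C8-C3 (bond order 0.26), 2.47 Å for C9-C2 (0.23). How high is the climb to it? The climb comes out as a barrier of 10.6 kcal/mol at B3LYP-D3(BJ)/def2-SVP in the gas phase, in electronic energy, above the complex of the two partners. Beside it stands a barrier of 12.2 kcal/mol at ωB97M-V/def2-TZVP//B3LYP-D3(BJ)/def2-SVP in the gas phase, in electronic energy, above the complex of the two partners. How far have the forming bonds come at the transition state? The two forming bonds have made 24% of their change in bond order at the transition state, on average: by that measure (under 40% early, over 60% late) it is early; where it lies on the way, in per cent of the stretch, is another measure.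

Turn again to C8-C3 and C9-C2: the point at 100% of the stretch of the path in which the bonds change has an electronic energy at B3LYP-D3(BJ)/def2-SVP in the gas phase of 50.8 kcal/mol below the complex of the two partners, with 1.62 Å for C8-C3 (bond order 0.95), 1.74 Å for C9-C2 (0.92). At 100% of that stretch the path is not yet at its end: the energy there lies 14.6 kcal/mol above the minimum at the product end of the path. The step has a reaction energy of -65.4 kcal/mol at B3LYP-D3(BJ)/def2-SVP in the gas phase, in electronic energy, between the minima at the two ends of the path. B3LYP-D3(BJ)/def2-SVP puts this step's reaction energy too high: on the same geometries ωB97M-V/def2-TZVP gives -72.5 kcal/mol.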